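As drawn in `COC(=O)[N:2]=[N+:4]=[N-:5].NC(=O)[CH:1]=[CH2:9]>>COC(=O)[N:2]1[N:4]=[N:5][C@@H:1](C(N)=O)[CH2:9]1`, the azide nitrogen N2 carries a methoxycarbonyl group, whose carbonyl carbon is bonded directly to it. N2 is the substituted end of a chain of three nitrogens, N2, N4 and N5, with a formal positive charge on the central N4 and a formal negative charge on the outer N5. This molecule is methyl azidoformate. Its partner is acrylamide: the alkene carbon C1 bears a primary amide group and one hydrogen, while C9 is an unsubstituted methylene end. Two bonds form between the molecules. N2-C9 forms, joining the substituted nitrogen of the azide to the methylene end, and N5-C1 forms, joining the outer nitrogen to the amide-bearing carbon. In the same reaction, N2-N4 drops to a single bond and C9-C1 drops to a single bond. The product has a new five-membered ring of three nitrogens and two carbons. The ring's sole double bond joins N4 and N5, neither of which now bears a formal charge, and C1 is drawn as a stereocentre with one configuration.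

We have computed 33 reactions of this reaction's class ourselves and counted them into a card (a summary in numbers, counted over reactions of one class); as drawn, each of them is a 1,3-dipolar cycloaddition of an azide to an alkene; they all pair an azide with a monosubstituted alkene; for each the path counted is the one that bonds the substituted carbon of the alkene to the terminal nitrogen of the azide. The setting: electronic energy, ωB97M-V/def2-TZVP//B3LYP-D3(BJ)/def2-SVP, the gas phase; a barrier is measured from the separated molecules. Eight of ten barriers of the card lie between 16.0 kcal/mol and 23.8 kcal/mol; the median is 18.4 kcal/mol. For a member left out, the estimate by the others' median lies 2.7 kcal/mol from its calculated barrier on the mean; it comes within two kcal/mol for 45% of the members. Estimated from the other members alone, this reaction's barrier is 18.5 kcal/mol. Computed for this reaction itself, the barrier is 17.5 kcal/mol. This reaction's barrier falls inside the span of eight of ten of the card's barriers. The estimate missed by 1.0 kcal/mol, too high; that is smaller than the card's mean error of 2.7 kcal/mol. At the saddle point, eight of ten of the card's reactions show N2-C9 at 2.03 Å to 2.17 Å; estimate 2.11 Å, calculation 2.09 Å; eight of ten of the card's reactions show N5-C1 at 2.13 Å to 2.25 Å; estimate 2.19 Å, calculation 2.24 Å. Which of the two forming bonds is the longer, the estimate has right: N5-C1.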